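In `Br[c:4]1[cH:8][cH:1]o[cH:9]1` a five-membered ring holds one oxygen atom, and the two carbons next to that oxygen are C1 and C9. The bromine atom stands on C4, the neighbour of C9, while C8 links C4 to C1. In `C/[CH:7]=[CH:3]/C=O` the double bond C3-C7 carries the aldehyde group on C3 and a methyl group on C7. In the product `C[C@@H:7]1[C@@H:3](C=O)[C@@H:1]2[CH:8]=[C:4](Br)[C@H:9]1O2` C1-C3 forms and C9-C7 forms, so a new six-membered carbon ring is closed with the oxygen atom as a bridge across it. C1-C8 drops to a single bond, C4-C9 drops to a single bond, C3-C7 drops to a single bond, and C8-C4 rises to a double bond. The saddle point studied is the exo one, with the aldehyde s-cis, and its reacting atoms form a ring of six.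

The forecaster reasoned that the ring diene would be reluctant to give up its cyclic conjugation. It reasoned that bromine, placed away from the bonding ends, could tune the ring only mildly. The conjugated aldehyde was expected to make the alkene a willing partner, and the methyl group on C7 was expected to resist somewhat. The forecaster concluded that the barrier should be typical of such additions. The forecaster argued that the lost ring stabilisation and the tension of the bridged skeleton would leave little energy to be released.

For the energies that come next, energies are given in electronic energy at ωB97M-V/def2-TZVP//B3LYP-D3(BJ)/def2-SVP in the gas phase, unless something else is named, and a barrier is counted from the separated molecules. The computed climb to the saddle point is a barrier of 21.0 kcal/mol in electronic energy above the separated molecules at ωB97M-V/def2-TZVP//B3LYP-D3(BJ)/def2-SVP in the gas phase. The blind forecast of 22.0 kcal/mol for the barrier in electronic energy above the separated molecules at ωB97M-V/def2-TZVP//B3LYP-D3(BJ)/def2-SVP in the gas phase came out 1.0 kcal/mol too high, which counts as a hit. Across the whole step the calculation finds a -12.6 kcal/mol reaction energy in electronic energy between the separate, relaxed molecules of the two sides at ωB97M-V/def2-TZVP//B3LYP-D3(BJ)/def2-SVP in the gas phase. On this second quantity, the blind forecast of -6.0 kcal/mol for the reaction energy in electronic energy between the separate, relaxed molecules of the two sides at ωB97M-V/def2-TZVP//B3LYP-D3(BJ)/def2-SVP in the gas phase came out 6.6 kcal/mol too high.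

The same saddle point carries other values at other levels: with the saddle point and the minima on both sides kept as optimised at B3LYP-D3(BJ)/def2-SVP, the barrier in electronic energy above the separated molecules in the gas phase comes to 16.5 kcal/mol at B3LYP-D3(BJ)/def2-SVP, 13.1 kcal/mol at PBE0-D3(BJ)/def2-SVP, 19.1 kcal/mol at ωB97X-D/def2-SVP and 21.0 kcal/mol at ωB97M-V/def2-TZVP. Against the level of the geometry itself, in electronic energy in the gas phase, the change from B3LYP-D3(BJ)/def2-SVP to PBE0-D3(BJ)/def2-SVP//B3LYP-D3(BJ)/def2-SVP lowers the barrier, counted from the separated molecules, by 3.4 kcal/mol. For the third functional, in electronic energy in the gas phase, the change from B3LYP-D3(BJ)/def2-SVP to ωB97X-D/def2-SVP//B3LYP-D3(BJ)/def2-SVP raises the barrier, counted from the separated molecules, by 2.6 kcal/mol.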